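`CN(C)[C:5](=[S:1])[O:4][CH2:3]/[CH:9]=[CH:7]/C1CCC1`

The ring: six atoms, S1, C5, O4, C3, C9 and C7, in that order round, closed by the new bond S1-C7. The step as drawn: `CN(C)[C:5](=[S:1])[O:4][CH2:3]/[CH:9]=[CH:7]/C1CCC1>>CN(C)[C:5]([S:1][C@@H:7](C1CCC1)[CH:9]=[CH2:3])=[O:4]`

The step drawn here, read from left to right, is a [3,3] rearrangement of an O-allylic thiono compound to the S-allylic thiolo compound, drawn as one step.

Reading the drawing: C5 carries the dimethylamino group, is double-bonded to S1 and singly bonded to O4. O4 is bonded to the methylene C3, C3 is joined to C9, and C9-C7 is the drawn double bond. C7 carries a four-membered carbon ring. S1-C7 forms and O4-C3 breaks. On the way, S1-C5 drops to a single bond, C5-O4 rises to a double bond, C3-C9 rises to a double bond and C9-C7 drops to a single bond. So S1 has to reach a carbon bearing that ring, while O4 leaves a methylene.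

Open questions: how long are the two bonds at the saddle point? Which has come further? Does O4 pick up charge as C3 lets go? How high is the climb, and where does the step end?

Convention for what comes next: the bond orders are of Wiberg's kind, in the IAO basis and the charges are IAO charges, at B3LYP-D3(BJ)/def2-SVP.

The optimised saddle point is a chair, with lengths of 2.64 Å for S1-C7 and 1.91 Å for O4-C3 at the transition state and a single imaginary frequency of 360i cm-1. For scale, the calculation has O4-C3 at 1.44 Å at the reactant end of the path and S1-C7 at 1.86 Å at the product end of the path.

How far has each bond come? O4-C3 stands at 54% of its change in bond order at the transition state, and S1-C7 stands at 28% of its change in bond order. As for the sequence, along the path S1-C7 lags behind O4-C3. What moves in the mode itself? Of the stretching of the two forming and breaking bonds in the imaginary mode, O4-C3 makes up 81%.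

Around C5, the saddle point has a bond order of 1.28 for S1-C5 at the transition state and a bond order of 1.34 for C5-O4.

Where does it lie between the two ends? On average the two forming and breaking bonds stand at 41% of their change in bond order; this is a central transition state. Along the path the bonds change in one stage, with a synchronicity of 0.69 at the transition state.

Now the charge question. The oxygen has -0.33 e on O4 at the reactant end of the path against -0.44 e on O4 at the transition state. The sulfur end has -0.32 e on S1 at the reactant end of the path against -0.26 e on S1 at the transition state.

Now the energies. Unless the sentence names something else, read every energy as free energy (harmonic, 1 atm) at ωB97M-V/def2-TZVP on geometries from B3LYP-D3(BJ)/def2-SVP in the gas phase and every barrier as measured from the minimum at the reactant end of the path.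

The climb to the saddle point comes out as a barrier of 30.8 kcal/mol at ωB97M-V/def2-TZVP//B3LYP-D3(BJ)/def2-SVP in the gas phase, in free energy (harmonic, 1 atm), above the minimum at the reactant end of the path.

The step ends with a -5.9 kcal/mol reaction energy at ωB97M-V/def2-TZVP//B3LYP-D3(BJ)/def2-SVP in the gas phase, in free energy (harmonic, 1 atm), between the minima at the two ends of the path.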